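`[H]/N=[C:5]1/[N:7]=[N:2]C[N:6]1C`

Two bonds carry this rearrangement as drawn: N6-N2 forms and N6-C5 breaks. The labelled reaction is `[H]/N=[C:5]1/[N:7]=[N:2]C[N:6]1C>>C[N:6]1C[N:2]1[N:7]=[C:5]=N`. In the reactant `[H]/N=[C:5]1/[N:7]=[N:2]C[N:6]1C`, N6 bears a methyl group and is a member of a five-membered ring; its ring neighbours are C5 and a methylene carbon. C5 holds an imine nitrogen outside the ring and is joined to N7, which in turn is joined to N2. N2 is bonded to the same methylene carbon as N6.

In the product `C[N:6]1C[N:2]1[N:7]=[C:5]=N`, N6, N2 and that methylene carbon make up a three-membered ring, and N2 carries the chain that runs through N7 and C5 to the terminal nitrogen. In that chain the drawn structures show that C5-N7 rises to a double bond and that N7-N2 drops to a single bond. At the saddle point the reacting atoms N6, C5, N7 and N2 form a ring of four atoms.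

The saddle point and the minima on both sides of it were optimised at B3LYP-D3(BJ)/def2-SVP, and each of the remaining levels is a single point on those structures. How high is the barrier of this step? How much does that number move when the level is exchanged? On the convention, what follows is electronic energy at B3LYP-D3(BJ)/def2-SVP in the gas phase wherever nothing else is named, with each barrier counted from the minimum at the reactant end of the path.

The shifts come ahead of the absolute values. Regarding the dispersion correction alone, at B3LYP-D3(BJ)/def2-SVP, in electronic energy, the D3(BJ) dispersion term moves the barrier, counted from the minimum at the reactant end of the path, by 0.1 kcal/mol, which counts as about the same. For the second level of the series, set against B3LYP-D3(BJ)/def2-SVP, M06-2X/def2-TZVP//B3LYP-D3(BJ)/def2-SVP lowers the barrier, counted from the minimum at the reactant end of the path, by 1.1 kcal/mol, both in electronic energy in the gas phase. For the third, set against B3LYP-D3(BJ)/def2-SVP, ωB97M-V/def2-TZVP//B3LYP-D3(BJ)/def2-SVP lowers the barrier, counted from the minimum at the reactant end of the path, by 1.1 kcal/mol, both in electronic energy in the gas phase.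

In the same order of levels, the barrier in electronic energy above the minimum at the reactant end of the path in the gas phase, always with the saddle point and the minima on both sides as optimised at B3LYP-D3(BJ)/def2-SVP, comes to 88.0 kcal/mol at B3LYP-D3(BJ)/def2-SVP, 87.9 kcal/mol at B3LYP/def2-SVP, 86.9 kcal/mol at M06-2X/def2-TZVP and 86.9 kcal/mol at ωB97M-V/def2-TZVP.

The energy separating the two minima is a separate question. The geometry's own level gives a reaction energy of 50.6 kcal/mol in electronic energy between the minima at the two ends of the path at B3LYP-D3(BJ)/def2-SVP in the gas phase. With the dispersion term left out, the calculation finds a reaction energy of 49.1 kcal/mol in electronic energy between the minima at the two ends of the path at B3LYP/def2-SVP//B3LYP-D3(BJ)/def2-SVP in the gas phase. Next comes a reaction energy of 47.0 kcal/mol in electronic energy between the minima at the two ends of the path at M06-2X/def2-TZVP//B3LYP-D3(BJ)/def2-SVP in the gas phase. The series closes with a reaction energy of 50.0 kcal/mol in electronic energy between the minima at the two ends of the path at ωB97M-V/def2-TZVP//B3LYP-D3(BJ)/def2-SVP in the gas phase.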